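Five atoms make up the ring in which the bonds change, and the drawn reaction shows them: `C[CH:7]=[N+:6]=[N-:5].CCOC(=O)[CH:1]=[C:4](C)C>>CCOC(=O)[C@@H:1]1[C@H:7](C)[N:6]=[N:5][C:4]1(C)C`. C7, N6 and N5 are the diazo unit, with one methyl group on C7. C1 and C4 are the two carbons of the alkene: C1 bears the ester group, C4 two methyl groups. Two bonds form, C7-C1 and N5-C4, joining the ends of the diazo unit to the ends of the double bond. C1-C4 drops to a single bond, and so does C7-N6. The product is a five-membered ring with a nitrogen-nitrogen double bond in it.

The step drawn here, read from left to right, is a 1,3-dipolar cycloaddition of a diazo compound to an alkene.

Anyone planning this reaction asks first how high the barrier is. That word covers several numbers for one and the same saddle point. Which kind of energy is meant, and from which starting point is it counted?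

Unless something else is named, barriers are counted from the separated molecules and given in electronic energy, in the gas phase, at ωB97M-V/def2-TZVP//B3LYP-D3(BJ)/def2-SVP. On that convention the step has a barrier that comes to 12.1 kcal/mol above the separated molecules, in electronic energy at ωB97M-V/def2-TZVP//B3LYP-D3(BJ)/def2-SVP in the gas phase.

What becomes of that figure as the bare electronic energy gives way to the other kinds? With zero-point energy in the count, the step shows a barrier that comes to 13.9 kcal/mol above the separated molecules, in electronic energy with zero-point energy at ωB97M-V/def2-TZVP//B3LYP-D3(BJ)/def2-SVP in the gas phase. The enthalpy of activation is the heat needed, at constant pressure, to take the starting molecules up to the saddle point. The enthalpy count stands at a barrier that comes to 12.9 kcal/mol above the separated molecules, in enthalpy at ωB97M-V/def2-TZVP//B3LYP-D3(BJ)/def2-SVP in the gas phase. Free energy comes next, and the harmonic treatment gives a barrier that comes to 27.7 kcal/mol above the separated molecules, in free energy (harmonic, 1 atm) at ωB97M-V/def2-TZVP//B3LYP-D3(BJ)/def2-SVP in the gas phase. With the low modes after Grimme, the saddle point has a barrier that comes to 27.8 kcal/mol above the separated molecules, in free energy (low modes after Grimme, 1 atm) at ωB97M-V/def2-TZVP//B3LYP-D3(BJ)/def2-SVP in the gas phase. The standard state is one further choice. With it changed, the same treatment of the low modes gives a barrier that comes to 25.9 kcal/mol above the separated molecules, in free energy (low modes after Grimme, 1 M) at ωB97M-V/def2-TZVP//B3LYP-D3(BJ)/def2-SVP in the gas phase.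

Where does the count begin? Counted from the complex of the two partners the barrier in electronic energy at B3LYP-D3(BJ)/def2-SVP in the gas phase is 7.8 kcal/mol higher than counted from the separated molecules. The depth of the complex is no sharp number here: in a double-zeta basis close partners borrow each other's basis functions, and that lowers both the complex and the transition state by a few kcal/mol against the separated molecules. From the complex, the step has a barrier that comes to 17.7 kcal/mol above the complex of the two partners, in electronic energy at ωB97M-V/def2-TZVP//B3LYP-D3(BJ)/def2-SVP in the gas phase. In free energy with the low modes after Grimme, the same zero gives a barrier that comes to 20.5 kcal/mol above the complex of the two partners, in free energy (low modes after Grimme, 1 atm) at ωB97M-V/def2-TZVP//B3LYP-D3(BJ)/def2-SVP in the gas phase.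

Where does the step lead? The path ends with a -23.4 kcal/mol reaction energy between the minima at the two ends of the path, in electronic energy at B3LYP-D3(BJ)/def2-SVP in the gas phase. The step shows a -33.2 kcal/mol reaction energy between the minima at the two ends of the path, in electronic energy at ωB97M-V/def2-TZVP//B3LYP-D3(BJ)/def2-SVP in the gas phase.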